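The forecaster thought of charge at the sight of the structures. The step is drawn as `C[S@+:6]([CH2-:2])[CH2:5]/[CH:3]=[CH:4]/C1CCCC1>>C[S:6][CH2:2][C@H:4](C1CCCC1)[CH:3]=[CH2:5]`. The step drawn here, read from left to right, is a [2,3]-sigmatropic rearrangement of an allylic sulfonium or ammonium ylide.

What do the drawings hold? In the reactant, the sulfur S6 carries a formal positive charge and bears three carbons: the methyl group, C2 with its formal negative charge, and C5. C5 is joined to C3, and C3 is double-bonded to C4, which carries the cyclopentyl ring. In the product the sulfur is neutral and keeps the methyl group and C2. C4-C2 forms and C5-S6 breaks in the same step. C4-C3 drops to a single bond, and C3-C5 rises to a double bond. At the transition state the reacting atoms C2, S6, C5, C3 and C4 make a ring of five.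

What should the step cost? The forecaster reasoned that the sulfonium-carbanion pair should collapse to a neutral thioether and a terminal alkene. It concluded that the step should be strongly exothermic. The forecaster judged the carbanion at C2 to be unstabilised and highly reactive. That reactivity was thought to lower the barrier. The forecaster inferred one figure for the barrier from these points.

What should the saddle point look like? The forecaster argued that the strong nucleophile at C2 should leave C4-C2 long. It reasoned that the cyclopentyl group on C4 should push that distance out somewhat. C5-S6 was thought to stretch moderately from its value in the reactant. The forecaster concluded that so strong a release of energy should make the transition state early. It pictured both partial bonds as long and the allyl fragment as only partly reorganised.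

How long are the two bonds at the saddle point? The optimised transition state has a single imaginary frequency of 167i cm-1. Of the stretching of the two forming and breaking bonds in the imaginary mode, C4-C2 makes up 56%. For the forming bond, the path ends with C4-C2 at 1.54 Å at the product end of the path. The saddle point has C4-C2 at 2.86 Å at the transition state. The forecast of 2.30 Å for C4-C2 came out 0.56 Å too short.

The breaking bond starts out with C5-S6 at 2.03 Å at the reactant end of the path. At the saddle point stands C5-S6 at 2.28 Å at the transition state. For this distance, the forecast of 2.25 Å for C5-S6 came out 0.03 Å too short, which counts as a hit.

How far have the bonds come at that point? Charges are IAO charges and bond orders are Wiberg bond orders in the IAO basis, at B3LYP-D3(BJ)/def2-SVP. The saddle point carries a C4-C2 bond order of 0.19 at the transition state and a C5-S6 bond order of 0.42. C4-C2 has made 12% of its change in bond order, and C5-S6 has made 32% of its change in bond order. On average the two forming and breaking bonds stand at 22% of their change in bond order, with a synchronicity of 0.56 at the transition state. At the transition state, C4-C2 is less advanced than C5-S6. In the three-carbon chain the same structure has a C3-C5 bond order of 1.28 at the transition state and a C4-C3 bond order of 1.66. The bond between the sulfur and its former carbanion carbon shows a C2-S6 bond order of 1.36. Concerning the position of the transition state, the blind forecast that the transition state would be early holds: the transition state is early.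

How high is the path, and where does it end? The level is ωB97M-V/def2-TZVP//B3LYP-D3(BJ)/def2-SVP in the gas phase and the energies are given in enthalpy, unless something else is named; a barrier is counted from the minimum at the reactant end of the path. Between the two ends the calculation places a reaction energy in enthalpy between the minima at the two ends of the path at ωB97M-V/def2-TZVP//B3LYP-D3(BJ)/def2-SVP in the gas phase that comes to -49.3 kcal/mol. The climb to the transition state comes out as a 4.9 kcal/mol barrier in enthalpy above the minimum at the reactant end of the path at ωB97M-V/def2-TZVP//B3LYP-D3(BJ)/def2-SVP in the gas phase. The blind forecast of 12.0 kcal/mol for the barrier in enthalpy above the minimum at the reactant end of the path at ωB97M-V/def2-TZVP//B3LYP-D3(BJ)/def2-SVP in the gas phase came out 7.1 kcal/mol too high.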